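I start with the two molecules as drawn. The diene is `F/[CH:4]=[CH:6]/[CH:2]=[CH2:7]`. Fluorine sits on C4, one terminus of the four-carbon chain. The other terminus, C7, is a plain methylene end. Between them lie C6 and C2, each carrying one hydrogen.

The alkene partner is `N#CCOC(=O)[CH:5]=[CH2:1]`. C5 carries the ester group, and the ester oxygen leads on to a methylene group that bears a cyano group. C1 is the unsubstituted methylene end of that alkene.

Now I pair the ends. The product is `N#CCOC(=O)[C@@H:5]1[CH2:7][CH:2]=[CH:6][C@@H:4](F)[CH2:1]1`. C7-C5 forms. C4-C1 forms. Two new bonds, so a ring closes, and the product ring has six members. C2-C6 rises to a double bond. C7-C2 drops to a single bond. C6-C4 drops to a single bond. C5-C1 drops to a single bond. The fluorinated carbon is joined to the bare methylene end of the alkene, and the ester-bearing carbon to the bare end of the diene. At the saddle point the reacting atoms make a ring of six, the diene is s-cis, and the approach is exo.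

That settles what happens. Now the questions. How high is the barrier? From which starting point is it counted? What does each level of theory give on the same geometries? What does a surrounding medium do to it?

I need a convention before any energy: unless something else is named, an energy here is an electronic energy at ωB97M-V/def2-TZVP on geometries from B3LYP-D3(BJ)/def2-SVP in the gas phase, and a barrier is counted from the separated molecules.

With that fixed, the calculation gives a barrier in electronic energy above the separated molecules at ωB97M-V/def2-TZVP//B3LYP-D3(BJ)/def2-SVP in the gas phase that comes to 15.8 kcal/mol.

Next, the starting point. The two partners can meet in a complex ahead of the saddle point. Counting from there, I find a barrier in electronic energy above the complex of the two partners at ωB97M-V/def2-TZVP//B3LYP-D3(BJ)/def2-SVP in the gas phase that comes to 18.6 kcal/mol.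

How far apart do the two zeros lie at the level of the geometries themselves? Computed there, counted from the complex of the two partners the barrier in electronic energy at B3LYP-D3(BJ)/def2-SVP in the gas phase is 4.5 kcal/mol higher than counted from the separated molecules. The depth of the complex is no sharp number here: in a double-zeta basis close partners borrow each other's basis functions, and that lowers both the complex and the transition state by a few kcal/mol against the separated molecules.

Now the level. I keep the geometries and change only the method. On the geometries optimised at B3LYP-D3(BJ)/def2-SVP, the saddle point's and those of the minima on both sides, the barrier in electronic energy above the separated molecules in the gas phase comes to 9.0 kcal/mol at B3LYP-D3(BJ)/def2-SVP, 11.0 kcal/mol at M06-2X/6-31G(d), 7.3 kcal/mol at PBE0-D3(BJ)/def2-SVP, 15.4 kcal/mol at ωB97X-D/6-311+G(d,p) and 15.8 kcal/mol at ωB97M-V/def2-TZVP.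

I take the shifts one at a time against the geometry's own level. In electronic energy in the gas phase, the change from B3LYP-D3(BJ)/def2-SVP to PBE0-D3(BJ)/def2-SVP//B3LYP-D3(BJ)/def2-SVP lowers the barrier, counted from the separated molecules, by 1.8 kcal/mol. In electronic energy in the gas phase, the change from B3LYP-D3(BJ)/def2-SVP to M06-2X/6-31G(d)//B3LYP-D3(BJ)/def2-SVP raises the barrier, counted from the separated molecules, by 1.9 kcal/mol. In electronic energy in the gas phase, the change from B3LYP-D3(BJ)/def2-SVP to ωB97X-D/6-311+G(d,p)//B3LYP-D3(BJ)/def2-SVP raises the barrier, counted from the separated molecules, by 6.3 kcal/mol.

What remains is the surroundings. I go through them one by one. Going from the gas phase to a conductor-like polarizable continuum model of toluene at B3LYP-D3(BJ)/def2-SVP, in electronic energy, moves the barrier, counted from the separated molecules, by 0.8 kcal/mol, which counts as about the same. Going from the gas phase to the SMD (solvation model based on density) continuum model of toluene at B3LYP-D3(BJ)/def2-SVP, in electronic energy, moves the barrier, counted from the separated molecules, by 0.2 kcal/mol, which counts as about the same. Going from the gas phase to a conductor-like polarizable continuum model of acetonitrile at B3LYP-D3(BJ)/def2-SVP, in electronic energy, raises the barrier, counted from the separated molecules, by 1.4 kcal/mol. Going from the gas phase to the SMD (solvation model based on density) continuum model of acetonitrile at B3LYP-D3(BJ)/def2-SVP, in electronic energy, moves the barrier, counted from the separated molecules, by 0.5 kcal/mol, which counts as about the same.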